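`C/[C:8]([CH3:4])=[S+:2]/[C-:9](C1CC1)C1CC1`

In the drawing, C8 carries two methyl groups and a double bond to S2, which bears a formal positive charge. S2 is also joined to C9, which bears a formal negative charge and two cyclopropyl groups, each a three-membered ring. One of the methyl groups on C8 is labelled: its carbon is C4, and H4 is one of its three hydrogens. The other methyl group carries no label. The reaction as drawn is `C/[C:8]([CH3:4])=[S+:2]/[C-:9](C1CC1)C1CC1>>C[C:8](=[CH2:4])[S:2][CH:9](C1CC1)C1CC1`.

On the right, the former H4 sits on C9, which now has two cyclopropyl groups, S2 and the former H4 as its neighbours. C4 is a methylene end with a double bond to C8, S2 has single bonds to C8 and C9, and both S2 and C9 are drawn neutral. As drawn, from left to right, this step is a 1,4-shift of a hydrogen in a thiocarbonyl ylide, from an alkyl group on one ylide carbon to the other ylide carbon, giving a vinyl sulfide. This is one of two possible 1,4-hydrogen shifts of this thiocarbonyl ylide, and the other was not computed.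

Reading the two sides against each other, H4-C9 forms and H4-C4 breaks. C4-C8 rises to a double bond in the same step. Both drawn changes at H4 can be followed along the path. By bond order is meant the Wiberg bond order in the IAO basis, by charge the IAO charge. The level is B3LYP-D3(BJ)/def2-SVP in the gas phase and the energies are given in electronic energy, unless something else is named; a barrier is counted from the minimum at the reactant end of the path.

The atoms to watch on the way are H4, C4 and C9. 49% into the stretch of the path in which the bonds change, the electronic energy at B3LYP-D3(BJ)/def2-SVP in the gas phase stands at 15.9 kcal/mol above the minimum at the reactant end of the path; H4-C9 is 1.82 Å long (bond order 0.19), H4-C4 is 1.19 Å long (0.75).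

Where does the transition state lie on this path? The transition state lies at 58% of the stretch of the path in which the bonds change. The climb to it comes to a 17.0 kcal/mol barrier in electronic energy above the minimum at the reactant end of the path at B3LYP-D3(BJ)/def2-SVP in the gas phase. Beside it stands an 18.8 kcal/mol barrier in electronic energy above the minimum at the reactant end of the path at ωB97M-V/def2-TZVP//B3LYP-D3(BJ)/def2-SVP in the gas phase.

How far have the bond changes come there? Judged by how far the bond changes have come at the transition state, 35% on average (under 40% early, over 60% late), the transition state is early; the per cent of the stretch says where it lies on the way, which is another measure. How do H4-C4 and H4-C9 compare at that point? At the transition state, H4-C4 and H4-C9 are about equally far along.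

Do H4-C4 and H4-C9 change together or one after the other? Along the path H4-C4 and H4-C9 change together. And where in the stretch does each of the two reach the middle of its change? H4-C9 reaches half of its change at 65% of the stretch of the path in which the bonds change, and H4-C4 reaches half of its change at 64% of that stretch. The path has a single stage.

The same two bonds, H4-C9 and H4-C4, come up once more. 99% into the stretch of the path in which the bonds change, the electronic energy at B3LYP-D3(BJ)/def2-SVP in the gas phase stands at 16.6 kcal/mol below the minimum at the reactant end of the path; H4-C9 is 1.10 Å long (bond order 0.87), H4-C4 is 1.96 Å long (0.05).

Note that the point at 99% of that stretch is not the path's end: its energy stands 18.6 kcal/mol above the minimum at the product end of the path. The step has a reaction energy of -35.2 kcal/mol in electronic energy between the minima at the two ends of the path at B3LYP-D3(BJ)/def2-SVP in the gas phase.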